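I start from the drawing, `O=[N+]([O-])[C:3]([CH2:5][CH2:4][CH:7]=[CH2:2])=[CH2:1]>>O=[N+]([O-])[C:3](=[CH2:5])[CH2:1][CH2:2][CH:7]=[CH2:4]`. A nitro group sits on C3. C3 is doubly bonded to the methylene C1 and singly bonded to the methylene C5. C5 is joined to C4, C4 to C7, and C7 carries the terminal methylene C2. That is a chain of six carbons with a double bond at each end.

Now the bonds. C2-C1 forms. C4-C5 breaks. C7-C4 rises to a double bond, and so does C5-C3. C2-C7 drops to a single bond, and C3-C1 drops to a single bond. The reacting atoms form a ring of six atoms at the saddle point, and its shape is a chair. I compare the two sides: `C=CCCC(=C)[N+](=O)[O-]` goes in, `C=CCCC(=C)[N+](=O)[O-]` comes out. Without the labels they are one and the same molecule.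

What would one expect without a computer? The forecaster reasoned that identical molecules on both sides should leave no energy difference between them. It thought that any conformational preference of the nitro group could be neglected. For the climb, the forecaster reasoned from the unsubstituted chair rearrangement as its reference. It pictured C3 as the middle atom of one three-carbon fragment, and it thought that a conjugating nitro group there would stabilise the saddle point. The forecaster argued that the nitro group also conjugates with the double bond of the reactant, so that a part of this help should cancel. It concluded that the barrier should come out somewhat under that of the parent.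

I need a convention before any energy: the level is ωB97M-V/def2-TZVP//B3LYP-D3(BJ)/def2-SVP in the gas phase and the energies are given in electronic energy, unless something else is named; a barrier is counted from the reactant at its lowest located minimum. I take the two ends of the reaction next, and the blind forecast of 0.0 kcal/mol for the reaction energy in electronic energy between the separate, relaxed molecules of the two sides at ωB97M-V/def2-TZVP//B3LYP-D3(BJ)/def2-SVP in the gas phase came out exactly right, which counts as a hit. The saddle point stands at a 30.3 kcal/mol barrier in electronic energy above the reactant at its lowest located minimum at ωB97M-V/def2-TZVP//B3LYP-D3(BJ)/def2-SVP in the gas phase. The blind forecast of 29.0 kcal/mol for the barrier in electronic energy above the reactant at its lowest located minimum at ωB97M-V/def2-TZVP//B3LYP-D3(BJ)/def2-SVP in the gas phase came out 1.3 kcal/mol too low, which counts as a hit.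

That is one number for this saddle point. I change the starting point of the count and find a 30.3 kcal/mol barrier in electronic energy above the minimum at the reactant end of the path at ωB97M-V/def2-TZVP//B3LYP-D3(BJ)/def2-SVP in the gas phase. I keep the geometries and change the level: the barrier in electronic energy above the reactant at its lowest located minimum in the gas phase, always with the saddle point and the minima on both sides as optimised at B3LYP-D3(BJ)/def2-SVP, comes to 24.7 kcal/mol at B3LYP-D3(BJ)/def2-SVP, 28.0 kcal/mol at M06-2X/def2-TZVP, 22.6 kcal/mol at PBE0-D3(BJ)/def2-TZVP, 28.0 kcal/mol at ωB97X-D/def2-SVP and 30.3 kcal/mol at ωB97M-V/def2-TZVP. Against the geometry's own level, going from B3LYP-D3(BJ)/def2-SVP to M06-2X/def2-TZVP//B3LYP-D3(BJ)/def2-SVP, in electronic energy in the gas phase, raises the barrier, counted from the reactant at its lowest located minimum, by 3.3 kcal/mol. Likewise, going from B3LYP-D3(BJ)/def2-SVP to ωB97X-D/def2-SVP//B3LYP-D3(BJ)/def2-SVP, in electronic energy in the gas phase, raises the barrier, counted from the reactant at its lowest located minimum, by 3.2 kcal/mol. In the other direction, going from B3LYP-D3(BJ)/def2-SVP to PBE0-D3(BJ)/def2-TZVP//B3LYP-D3(BJ)/def2-SVP, in electronic energy in the gas phase, lowers the barrier, counted from the reactant at its lowest located minimum, by 2.1 kcal/mol.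

The medium comes at the end. For toluene, going from the gas phase to a conductor-like polarizable continuum model of toluene at B3LYP-D3(BJ)/def2-SVP, in electronic energy, lowers the barrier, counted from the reactant at its lowest located minimum, by 1.3 kcal/mol, and going from the gas phase to the SMD (solvation model based on density) continuum model of toluene at B3LYP-D3(BJ)/def2-SVP, in electronic energy, lowers the barrier, counted from the reactant at its lowest located minimum, by 2.3 kcal/mol. For acetonitrile, going from the gas phase to a conductor-like polarizable continuum model of acetonitrile at B3LYP-D3(BJ)/def2-SVP, in electronic energy, lowers the barrier, counted from the reactant at its lowest located minimum, by 2.7 kcal/mol, and going from the gas phase to the SMD (solvation model based on density) continuum model of acetonitrile at B3LYP-D3(BJ)/def2-SVP, in electronic energy, lowers the barrier, counted from the reactant at its lowest located minimum, by 3.7 kcal/mol.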